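Problem. Consider the rearrangement `C=[C:2](N[C:3](N)=[O:4])[C:9](C)=O>>C=[C:2]1N[C:3]1(N)[O:4][C:9](C)=O`. How high is the barrier above the reactant, and which of the two forming bonds, C9-O4 or C3-C2, is further along at the transition state?

Bond orders (Wiberg, IAO basis) and IAO charges are ours, at B3LYP-D3(BJ)/def2-SVP on the geometries of the RGD1 data set. The saddle point and the energies are that set's own: electronic energies at B3LYP-D3/TZVP in the gas phase, each side as the set optimised it. The set assigned the saddle point to this reaction with a trained classifier, and it reports no path followed from it at a DFT level.

Solution. In the reactant `C=[C:2](N[C:3](N)=[O:4])[C:9](C)=O`, C2 carries the acetyl carbon C9 and a nitrogen that is bonded to the urea carbon C3, and C3 is double-bonded to O4. In the product `C=[C:2]1N[C:3]1(N)[O:4][C:9](C)=O`, C2, the nitrogen and C3 make up a three-membered ring, and O4 links C3 to the acetyl group. Thus C9-C2 breaks, C9-O4 forms, C3-C2 forms, and C3-O4 drops to a single bond. The four reacting atoms C2, C3, O4 and C9 form a ring of four atoms at the transition state.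

The forecaster reasoned that so tight a four-centre arrangement should give poor overlap. It reasoned that the urea and the enamine would give up their conjugation, and that the new ester could not make up for this. The forecaster pictured C9 between its old and new partners, and it expected the bond to O4 to be the slightly shorter of the two, since the oxygen should reach the acetyl carbon early.

For the height of the saddle point the calculation gives a barrier above the reactant that comes to 93.9 kcal/mol. On the barrier: the blind forecast of 58.0 kcal/mol for the barrier lies 35.9 kcal/mol under the calculated value. The product side is described by a 51.4 kcal/mol reaction energy. For the back reaction the calculation gives a reverse barrier of 42.5 kcal/mol above the product.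

The geometry at the saddle point shows C3-C2 at 1.85 Å and C9-O4 at 1.56 Å and C9-C2 at 2.13 Å at the transition state. On the acyl carbon and its new partner: the forecast of 1.85 Å for C9-O4 is 0.29 Å longer than the calculated value. On the acyl carbon and its old partner: the forecast of 2.05 Å for C9-C2 is 0.08 Å shorter than the calculated value and counts as a hit.

The two forming bonds remain to be compared. In bond order, the bond order of C9-O4 at the transition state, 0.68, is larger than that of C3-C2, 0.40. On how far each has come: C9-O4 has made 62% of its change in bond order at the transition state, and C3-C2 has made 42% of its change in bond order.

The answer: a barrier of 93.9 kcal/mol above the reactant at B3LYP-D3/TZVP; C9-O4 further along than C3-C2 at the transition state.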